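`Brc1ccc(-[c:9]2[n:6][n:5][cH:1][n:11][n:10]2)cc1.C[C:3]#[CH:8]>>C[C:3]1=[CH:8][C@:9]2(c3ccc(Br)cc3)[N:6]=[N:5][C@H:1]1[N:11]=[N:10]2`

`Br[c:9]1[n:6][n:5][cH:1][n:11][n:10]1.C[C:3]#[CH:8]>>C[C:3]1=[CH:8][C@:9]2(Br)[N:6]=[N:5][C@H:1]1[N:11]=[N:10]2`

As drawn, from left to right, either reaction is a Diels-Alder reaction of an azine with an alkyne.

The one change between the two structures is the group on C9: the 4-bromophenyl member carries a 4-bromophenyl ring there, with its bromine at the ring position opposite the link to C9, and the bromo member carries a bromine atom directly on C9. In each member the azine is a six-membered ring of two carbons and four nitrogens, running C9, N6, N5, C1, N11, N10 and back to C9. C1 carries a hydrogen. The partner in both members is propyne: C3 bears the methyl group, C8 bears the terminal hydrogen, and C8-C3 is the triple bond. Two bonds form, C9-C8 and C1-C3, and no bond breaks as drawn. The varied group thus sits on a reacting atom, one that gains a bond to C8. In each product C8-C3 is a double bond, the four bonds C9-N6, C9-N10, C1-N5 and C1-N11 are drawn single, and N6-N5 and N10-N11 are drawn double. Each product is a bicyclic molecule: C9 and C1 are bridgeheads, linked by three two-atom bridges, namely C8-C3, N6-N5 and N10-N11. All four nitrogens remain in it, and C9 still carries its group.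

The two barriers have the same kind of zero: the separated molecules; gaps of 1.0 kcal/mol or less are left uncalled; the numbers compared are barriers at B3LYP-D3(BJ)/def2-SVP in the gas phase; each structure is optimised at B3LYP-D3(BJ)/def2-SVP, and the harmonic frequencies are computed on it at the same level; for the free energies every molecule counts as an ideal gas at 1 atm and 298.15 K; the free energy, unlike the electronic energy, counts that two separate molecules give up free motion to reach one saddle point.

In electronic energy, the 4-bromophenyl member has a barrier of 14.7 kcal/mol and the bromo member one of 13.5 kcal/mol; the bromo member's is the lower by 1.2 kcal/mol.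

The barriers in free energy are 27.3 kcal/mol for the 4-bromophenyl member and 26.3 kcal/mol for the bromo member: the two lie 1.0 kcal/mol apart, too close to call.

With the change of the kind of energy the 4-bromophenyl member's barrier moves by +12.6 kcal/mol and the bromo member's by +12.8 kcal/mol; the gap, the bromo member's barrier less the 4-bromophenyl member's, goes from -1.2 kcal/mol to -1.0 kcal/mol: a move of 0.2 kcal/mol.

With 100 pairs of 84 reactions of this class counted, the median size of a barrier's move is 13.5 kcal/mol, that of a gap's move 1.2 kcal/mol; 1.8 kcal/mol or less is the move of eight gaps in ten; the order that is called in electronic energy, in 46 pairs, stands in free energy in 28, is turned round in 1 and is too close to call in 17; this pair is one of those counted.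

Where a further pair of the class comes in, carry the gap over from electronic energy to free energy unchanged and allow 1.8 kcal/mol, which covers eight cases of ten; a barrier by itself moves by 13.5 kcal/mol in the median, at least twice as far as a gap (1.2 kcal/mol); the 1.8 kcal/mol comes from the spread of the gaps' moves and says nothing of the error of the harmonic treatment.

This pair's own move of the gap, 0.2 kcal/mol, lies within the 1.8 kcal/mol that covers eight cases of ten; and the order that is called in electronic energy cannot be called in free energy.

How often such an estimate holds was counted on some computed cases of the class; for further cases it may hold less often.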